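At the reactant end of the path, before any bond has started to change, one molecule already carries all the atoms of the product. The reaction as drawn is `COc1ccc(/[N:3]=[CH:6]/[N-:7][N+:4]#[C:8]C)cc1>>COc1ccc(-[n:3]2[c:8](C)[n:4][n:7][cH:6]2)cc1`. As drawn, from left to right, this step is a ring closure of an N-imidoyl nitrile imine to a 4H-1,2,4-triazole.

Read from the aryl end, the reactant is a chain. N3 carries an aryl ring with a methoxy group para to it, and N3 is double-bonded to C6. C6 carries one hydrogen and is single-bonded to N7. N7 bears a formal negative charge and is bonded to N4, which bears a formal positive charge. N4 is triple-bonded to C8, and C8 carries a methyl group. The chain thus runs through five atoms, N3, C6, N7, N4 and C8, and its two ends are N3 and C8.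

One bond forms in this step: C8-N3, which joins those two ends. No bond is drawn as breaking, and no atom enters or leaves, so reactant and product are isomers. The product holds a five-membered ring of three nitrogens and two carbons, and it is drawn neutral, with the two formal charges gone. Written with alternating single and double bonds, that ring assigns new orders to the bonds of the old chain. C6-N3 drops to a single bond. N7-C6 rises to a double bond. C8-N4 is drawn triple in the reactant and double in the ring. The nitrogen-nitrogen bond is drawn single on both sides.

The groups stay where they were. In the reactant C8 has two neighbours, the methyl carbon and N4; in the product it has three, with N3 as the new one. N3 likewise goes from two neighbours, the aryl carbon and C6, to three, with C8 as the new one. The ring nitrogen that bears the aryl group therefore stands between the carbon that bears the methyl group and the carbon that bears the hydrogen. N4 and N7 carry no substituent at either end of the path, and each stays bonded to the other.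

Energies are electronic, at B3LYP-D3(BJ)/def2-SVP in the gas phase, counted from the minimum at the reactant end of the path; how far a bond has come means the share made of its change in Wiberg bond order between the path's two ends. This step's barrier is 5.9 kcal/mol and its reaction energy -50.7 kcal/mol. The saddle point in numbers: C8-N3 2.47 Å (bond order 0.18). The forming bond has come 11% of its way at the saddle point; the 39 steps of its class computed alike show a median of 11%, eight of ten between 10% and 12%: this step lies at that median. These steps split at their median reaction energy, -50.8 kcal/mol: the more downhill half has its saddle points at a median of 11%, the other half at 11%: within a point of each other: in this class the two halves do not part; this step is of the less downhill half. Three classes, computed alike and ordered by their median reaction energies, each with that median and, behind it, the median of how far the bonds have come at its saddle points: this step's class, 39 steps: -50.8 kcal/mol, 11%; a 1,3-dipolar cycloaddition of a sulfine (a thiocarbonyl oxide) to an alkene, 511 steps: -32.1 kcal/mol, 37%; a retro-Diels-Alder loss of an alkyne from a 7-oxanorbornadiene to a furan, 224 steps: +11.2 kcal/mol, 60%. On a next step of this step's class allow for one point to either side of the class's median: eight of ten or more of its steps lie within that. On the same geometries the more reliable ωB97M-V/def2-TZVP gives this step a reaction energy of -58.8 kcal/mol. At ωB97M-V/def2-TZVP the median reaction energy for this step's class would be about -59 kcal/mol in place of -50.8 kcal/mol. At ωB97M-V/def2-TZVP the median reaction energy for the 1,3-dipolar cycloaddition of a sulfine to an alkene would be about -28 kcal/mol in place of -32.1 kcal/mol.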